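Student: In `N=[C:2](N)[NH2:4].C/[CH:1]=[CH:7]\O>>[H]/N=[C:2](/N)[CH:7](O)[CH:1](C)[NH2:4]`, which bonds have to be made and broken, and how far does the barrier of this step move between two kinds of calculation?

Tutor: C7-C2 and C1-N4 have to be made, C2-N4 has to be broken, and C7-C1 drops to a single bond. A carbon-carbon bond forms, a carbon-nitrogen bond forms, a carbon-nitrogen bond breaks and a carbon-carbon double bond becomes a single bond: this pattern the step shares with the other members of its class, steps that start from two molecules, all from a public data set, all recomputed alike. In the steps of one class the same bonds change and the same ones share an atom; the members have at most 10 non-hydrogen atoms. One partner is guanidine, `N=[C:2](N)[NH2:4]`: its central carbon C2 carries three nitrogens, namely a doubly bonded imine nitrogen and two amino groups, and one of those amino groups is N4. The other partner is an enol, `C/[CH:1]=[CH:7]\O`. Its double bond joins C1, which bears a methyl group and one hydrogen, to C7, which bears a hydroxyl group and one hydrogen; as drawn, the methyl and hydroxyl groups stand on the same side of that double bond. At the saddle point the reacting atoms C2, N4, C1 and C7 form a ring of four atoms. In the product, `[H]/N=[C:2](/N)[CH:7](O)[CH:1](C)[NH2:4]`, C2 is an amidine carbon that carries the imine nitrogen, the other amino group and C7. C7 carries the hydroxyl group, its hydrogen, C2 and C1, and C1 carries N4 as its amino group, beside the methyl group and its hydrogen.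

Both barriers are electronic energies in the gas phase, counted from the separated molecules, on geometries from B3LYP-D3(BJ)/def2-SVP. At M06-2X/def2-TZVP this step's barrier is 70.7 kcal/mol, at ωB97M-V/def2-TZVP 69.4 kcal/mol: a move by -1.3 kcal/mol. Of its class 217 steps are computed alike: for them that move has a median of -0.9 kcal/mol, and eight of ten lie between -2.0 kcal/mol and +0.2 kcal/mol: this step lies inside that span. The class's median move, -0.9 kcal/mol, is smaller than the allowance, so it is the allowance that counts; the barrier at ωB97M-V/def2-TZVP of a next step computed alike is estimated by its barrier at M06-2X/def2-TZVP with the class's median added, give or take 1.1 kcal/mol: it held in eight of ten or more of these steps. Left as it stands, this step's 70.7 kcal/mol at M06-2X/def2-TZVP lies 1.3 kcal/mol from its barrier at ωB97M-V/def2-TZVP; adding the median gives 69.8 kcal/mol and leaves 0.4 kcal/mol: within the allowance. The 217 steps counted include this step.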